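Question: how high is the barrier of the step `Cl[B:4](Cl)[CH2:9]/[CH:2]=[CH:6]/C1CCC1>>Cl[B:4](Cl)[C@@H:6](C1CCC1)[CH:2]=[CH2:9]`, and what does that number depend on?

Boron B4 carries two chlorines and sits on the methylene carbon C9, which is joined to C2. The double bond runs between C2 and C6, and C6 carries the cyclobutyl ring. As drawn, B4-C6 forms and B4-C9 breaks, while C2-C6 drops to a single bond and C9-C2 rises to a double bond. In the product, boron and the cyclobutyl ring share C6, and C9 is a terminal alkene carbon.

The step drawn here, read from left to right, is a 1,3-borotropic shift of an allylboron compound.

The forecaster reasoned that the empty orbital on boron could reach across the allyl unit to C6. It pictured a compact cyclic transition structure with no ion or radical on the way. The forecaster expected the lone pairs of the chlorines to make boron a weaker acceptor. It thought the cyclobutyl ring on C6 would slow the approach. It concluded that the barrier should exceed that of a simple dialkylborane.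

For the energy balance, the forecaster reasoned that trading an internal trans-disubstituted alkene for a terminal monosubstituted one would cost energy. It expected the move of boron from a primary to a secondary carbon to roughly cancel out. It concluded that the product should lie above the reactant.

For the numbers, unless the sentence names something else, read every energy as electronic energy at ωB97M-V/def2-TZVP on geometries from B3LYP-D3(BJ)/def2-SVP in the gas phase and every barrier as measured from the reactant at its lowest located minimum. The calculation places the saddle point at a barrier that comes to 20.9 kcal/mol above the reactant at its lowest located minimum, in electronic energy at ωB97M-V/def2-TZVP//B3LYP-D3(BJ)/def2-SVP in the gas phase. On the height of this saddle point, the blind forecast of 17.0 kcal/mol for the barrier in electronic energy above the reactant at its lowest located minimum at ωB97M-V/def2-TZVP//B3LYP-D3(BJ)/def2-SVP in the gas phase came out 3.9 kcal/mol too low.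

What changes when the kind of energy changes? The first correction brings a barrier that comes to 20.6 kcal/mol above the reactant at its lowest located minimum, in electronic energy with zero-point energy at ωB97M-V/def2-TZVP//B3LYP-D3(BJ)/def2-SVP in the gas phase. The enthalpy of activation is the enthalpy difference between the saddle point and the reactant, which includes vibrational and thermal energy and the pressure-volume term. Next comes a barrier that comes to 20.0 kcal/mol above the reactant at its lowest located minimum, in enthalpy at ωB97M-V/def2-TZVP//B3LYP-D3(BJ)/def2-SVP in the gas phase. The free energy then shows a barrier that comes to 22.6 kcal/mol above the reactant at its lowest located minimum, in free energy (harmonic, 1 atm) at ωB97M-V/def2-TZVP//B3LYP-D3(BJ)/def2-SVP in the gas phase. A separate treatment of the low modes brings a barrier that comes to 21.7 kcal/mol above the reactant at its lowest located minimum, in free energy (low modes after Grimme, 1 atm) at ωB97M-V/def2-TZVP//B3LYP-D3(BJ)/def2-SVP in the gas phase. With the other standard state, the harmonic treatment yields a barrier that comes to 22.6 kcal/mol above the reactant at its lowest located minimum, in free energy (harmonic, 1 M) at ωB97M-V/def2-TZVP//B3LYP-D3(BJ)/def2-SVP in the gas phase. The same standard state with the treatment of low modes yields a barrier that comes to 21.7 kcal/mol above the reactant at its lowest located minimum, in free energy (low modes after Grimme, 1 M) at ωB97M-V/def2-TZVP//B3LYP-D3(BJ)/def2-SVP in the gas phase.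

Where does the count start? Counted along the path itself, the step shows a barrier that comes to 20.9 kcal/mol above the minimum at the reactant end of the path, in electronic energy at ωB97M-V/def2-TZVP//B3LYP-D3(BJ)/def2-SVP in the gas phase.

Where does the step lead? The step has a reaction energy of 1.9 kcal/mol between the minima at the two ends of the path, in electronic energy at ωB97M-V/def2-TZVP//B3LYP-D3(BJ)/def2-SVP in the gas phase. It also has a reaction energy of 2.3 kcal/mol between the minima at the two ends of the path, in electronic energy at B3LYP-D3(BJ)/def2-SVP in the gas phase. It further has a reaction energy of 1.8 kcal/mol between the reactant and the product, each at its lowest located minimum, in electronic energy at ωB97M-V/def2-TZVP//B3LYP-D3(BJ)/def2-SVP in the gas phase. The blind forecast of 2.5 kcal/mol for the reaction energy in electronic energy between the reactant and the product, each at its lowest located minimum at ωB97M-V/def2-TZVP//B3LYP-D3(BJ)/def2-SVP in the gas phase came out 0.7 kcal/mol too high, which counts as a hit.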